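Which end of the double bond in `C/[CH:6]=[CH:8]/CC#N` ends up bonded to the oxygen of `[N-:2]=[N+:7]=[O:5]`: C6, carrying the methyl group, or C8, carrying the cyanomethyl group?

Start with the drawing. The small molecule is a chain of three atoms: N2 at one end, N7 in the middle, O5 at the other end, with a formal negative charge on N2 and a formal positive charge on N7. Its two end atoms are the ones that pick up new partners. In the alkene, C6 and C8 each hold one hydrogen and one substituent. Two orientations of the chain across the double bond are possible, and each one closes a ring of five atoms.

Path 1 as drawn: `[N-:2]=[N+:7]=[O:5].C/[CH:6]=[CH:8]/CC#N>>C[C@@H:6]1[O:5][N:7]=[N:2][C@H:8]1CC#N`. Here O5 bonds to C6 and N2 bonds to C8, giving `C[C@@H:6]1[O:5][N:7]=[N:2][C@H:8]1CC#N`. Walk around that ring: C6, O5, N7, N2, C8, then back to C6. The methyl group stands on the carbon bonded to oxygen, and the cyanomethyl group stands on the carbon bonded to nitrogen.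

Path 2 as drawn: `[N-:2]=[N+:7]=[O:5].C/[CH:6]=[CH:8]/CC#N>>C[C@H:6]1[N:2]=[N:7][O:5][C@@H:8]1CC#N`. Here O5 bonds to C8 and N2 bonds to C6, giving `C[C@H]1N=NO[C@@H]1CC#N`. The ring has the same five-atom size and the same ring elements, but the two substituents have swapped places: the cyanomethyl group now stands on the carbon bonded to oxygen, and the methyl group on the carbon bonded to nitrogen.

So the fork is purely one of orientation. Two bonds form on each path: O5-C6 and N2-C8 form on path 1, O5-C8 and N2-C6 form on path 2. On path 1, C6-C8 drops to a single bond, and O5-N7 drops to a single bond as well. On path 2, C8-C6 and O5-N7 drop to single bonds in the same way.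

Open questions for these notes. How long are the new bonds at each transition state? What barrier does each path have? And what can be set side by side at the two transition states: position along the path, charges, reaction energy?

Bookkeeping for what comes next: charges are IAO charges and bond orders are Wiberg bond orders in the IAO basis, at B3LYP-D3(BJ)/def2-SVP.

Take path 1. The reacting atoms form a ring of five atoms at its transition state, and the optimised structure has O5-C6 at 2.08 Å and N2-C8 at 2.01 Å at the transition state of path 1. Path 2 also has a ring of five reacting atoms at its transition state, and there the optimised structure has O5-C8 at 2.08 Å and N2-C6 at 2.01 Å at the transition state of path 2.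

Now the heights. Unless something else is named, barriers are counted from the separated molecules and given in electronic energy, in the gas phase, at ωB97M-V/def2-TZVP//B3LYP-D3(BJ)/def2-SVP. Side by side, the barrier in electronic energy above the separated molecules at ωB97M-V/def2-TZVP//B3LYP-D3(BJ)/def2-SVP in the gas phase on path 1, 29.3 kcal/mol, and that on path 2, 30.2 kcal/mol, are about the same. The barrier in electronic energy above the separated molecules at ωB97M-V/def2-TZVP//B3LYP-D3(BJ)/def2-SVP in the gas phase of path 2 and that of path 1 lie 0.9 kcal/mol apart, which counts as about the same. For the question at the top of these notes, path 1 and path 2 lie too close to name a winner.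

Where on its path does each saddle point stand? The transition state of path 1 is central, and the transition state of path 2 is early.

Next, the charges. The two paths are about the same in the charge on O5 and the charge on N2, all at the transition state. For the carbons of the old double bond, I note the carbon meeting O5 and then the carbon meeting N2. Path 1 shows -0.05 e on C6 at the transition state of path 1 and -0.13 e on C8. Path 2 shows -0.06 e on C8 at the transition state of path 2 and -0.10 e on C6.

And the two ring products? The reaction energy in electronic energy between the separate, relaxed molecules of the two sides at ωB97M-V/def2-TZVP//B3LYP-D3(BJ)/def2-SVP in the gas phase on path 1, -12.6 kcal/mol, and that on path 2, -13.2 kcal/mol, are about the same.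

One more entry, for the same two saddle points with the energies taken from the geometry calculation alone. Path 1 has a barrier on path 1 of 23.8 kcal/mol in electronic energy above the separated molecules at B3LYP-D3(BJ)/def2-SVP in the gas phase. Path 2 has a barrier on path 2 of 24.8 kcal/mol in electronic energy above the separated molecules at B3LYP-D3(BJ)/def2-SVP in the gas phase.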